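`C[C:6](C)=[S+:1][O-:2].c1ccc([C:9]#[CH:4])nc1`

Two methyl groups sit on C6 of the sulfine, and a pyridine ring sits on C9 of the alkyne, joined through the ring carbon next to its nitrogen. C4, the other alkyne carbon, carries one hydrogen. The step as drawn is `C[C:6](C)=[S+:1][O-:2].c1ccc([C:9]#[CH:4])nc1>>C[C:6]1(C)[S:1][O:2][CH:4]=[C:9]1c1ccccn1`.

As drawn, from left to right, this step is a 1,3-dipolar cycloaddition of a sulfine (a thiocarbonyl oxide) to an alkyne.

What does each molecule bring to the step? The sulfine brings a chain of three atoms. C6 is doubly bonded to S1, and S1 is singly bonded to O2. S1 bears a formal positive charge and O2 a formal negative charge. The chain therefore ends in a carbon at one side and an oxygen at the other. The alkyne brings two atoms, C9 and C4, joined by a triple bond.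

Which atoms of the two molecules meet? Two bonds form. C6-C9 joins the carbon with the two methyl groups to the alkyne carbon with the pyridine ring. O2-C4 joins the oxygen to the alkyne carbon with the hydrogen.

What becomes of the bonds already there? C6-S1 drops to a single bond. C9-C4, a triple bond in the alkyne, is a double bond in the product. S1-O2 is drawn as a single bond on both sides of the arrow, and the two formal charges are absent from the product. No bond breaks in the drawing.

Where does each group stand in the product? C6, S1, O2, C4 and C9 are joined in one ring. C6 has four single bonds, to its two methyl groups, to S1 and to C9. C9 is doubly bonded to C4 and still bears the pyridine ring, whose nitrogen stands two bonds away from C9. C4 holds its hydrogen and is bonded to O2. The sulfur and the oxygen stay bonded to each other, side by side in the ring, and each has two ring neighbours.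

What shape do the reacting atoms take on the path? At the saddle point they form a ring of five atoms.

A bond's progress is the share made of its change in Wiberg bond order from end to end of the path; the energies, electronic, in the gas phase, at B3LYP-D3(BJ)/def2-SVP, count from the complex of the two partners.

20.3 kcal/mol is the barrier, -52.0 kcal/mol the reaction energy.

The saddle point in numbers: C6-C9 2.46 Å (bond order 0.24) and O2-C4 1.89 Å (bond order 0.44).

32%: so far, on the mean, the two forming bonds have come at the saddle point; over 405 steps of the class, computed alike, the median is 30%, and the middle eight tenths run from 28% to 31%: this step lies at the upper edge of that span, within a point of its end.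

Halved at the median of their reaction energies, -57.5 kcal/mol, these steps show a median of 29% at the saddle points of the more downhill half and of 30% in the other half: within a point of each other: in this class the two halves do not part; this step is of the less downhill half.

Its class beside two others computed alike, in the order of their median reaction energies; each gives that median and the median of how far the bonds have come at the saddle points: this step's own class, 405 steps: -57.5 kcal/mol, 30%; 251 steps of the kind a [2+2] cycloaddition of two ketenes to a 4-alkylidene beta-lactone (the diketene type): -30.8 kcal/mol, 33%; 408 steps of the kind a cheletropic loss of sulfur dioxide from a 3-sulfolene to a diene: +1.1 kcal/mol, 54%.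

In this step's class the bonds have come within 2 points of the class's median in eight of ten or more of the steps: so much to allow for on a next step of the class. A basis as small as def2-SVP describes oxidised sulfur poorly. On the same geometries the more reliable ωB97M-V/def2-TZVP gives this step a barrier of 28.5 kcal/mol and a reaction energy of -42.7 kcal/mol. At ωB97M-V/def2-TZVP the median reaction energy for this step's class would be about -50 kcal/mol in place of -57.5 kcal/mol. At ωB97M-V/def2-TZVP the median reaction energy for the cheletropic loss of sulfur dioxide from a 3-sulfolene to a diene would be about +14 kcal/mol in place of +1.1 kcal/mol.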